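Which bonds have to be made and broken in `C/[CH:7]=[CH:2]/[CH2:8][SiH2:4]c1ccc([N+](=O)[O-])cc1>>C[C@H:7]([CH:2]=[CH2:8])[SiH2:4]c1ccc([N+](=O)[O-])cc1`? Si4-C7 is the new bond, and Si4-C8 is the bond that breaks. As drawn, from left to right, this step is a 1,3-silyl shift of an allylsilane.

Let us walk along the molecule on the left, and you can check each atom against its label as we go. What does the chain look like? Three carbons, C8, C2 and C7, make up the allyl unit, and silicon stands on its end at C8. C8 is a methylene carbon: it has two hydrogens and is bonded to Si4 and C2. C2 bears one hydrogen and is double-bonded to C7. C7 bears one hydrogen and a methyl group. The double bond between C7 and C2 is drawn trans, with the methyl group on one side and C8 on the other.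

And what sits on silicon? Si4 carries two hydrogens and a para-nitrophenyl group, and all three stay on Si4 from left to right. The nitro group stands on the ring carbon opposite the one bonded to Si4, and it belongs to neither of the two bonds at silicon that change.

What happens to the carbon chain? C2-C7 drops to a single bond, and C8-C2 rises to a double bond. Now read the molecule on the right. C8 has become a terminal methylene, with its two hydrogens, and it is double-bonded to C2. C2 still bears its one hydrogen. C7 now has four different neighbours: its hydrogen, its methyl group, Si4 and C2. That makes C7 a stereocentre, and the product is drawn with this centre defined.

Where does that leave silicon? On the left, Si4 is bonded to an unbranched methylene carbon. On the right, Si4 is bonded to a branched carbon that bears the methyl group. On both sides, the carbon bonded to Si4 stands right next to a double bond, so both molecules are allylsilanes. Four labelled atoms take part in the change: Si4, C8, C2 and C7.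

Counted from the minimum at the reactant end of the path, the energies are electronic, at B3LYP-D3(BJ)/def2-SVP in the gas phase; how far a bond has come is measured by the share made of its change in Wiberg bond order from end to end of the path. The barrier comes to 48.1 kcal/mol, the reaction energy to +3.4 kcal/mol. At the saddle point Si4-C7 measures 2.28 Å (bond order 0.29) and Si4-C8 measures 2.33 Å (bond order 0.27). There the two forming and breaking bonds have come 52% of their way on the mean; in its class, 45 steps computed alike, the median is 52% and eight of ten lie between 50% and 54%: this step lies inside that span. Halved at the median of their reaction energies, +4.2 kcal/mol, these steps show a median of 51% at the saddle points of the less uphill half and of 53% in the other half: in this class the bonds have come less far at the saddle points of the less uphill steps; this step is of the less uphill half. Taken class by class, 116 classes computed alike: the classes' saddle points lie at a median of 27% in the third with the most downhill median reaction energies (-107.7 kcal/mol to -31.9 kcal/mol), 40% in the middle third, 51% in the third at the uphill end (-6.0 kcal/mol to +37.8 kcal/mol); this step's class, at +4.2 kcal/mol, belongs to the last third; for related steps textbooks know this direction, the more downhill the earlier the saddle point, as the Hammond postulate. Of every 100 steps of this step's class 0 have the bond in Si4-C7's place further along at the saddle point, 100 the one in Si4-C8's place, and in 0 the two are level or no call can be made; in this step Si4-C8 is the further along. In this step's class the bonds have come within 2 points of the class's median in eight of ten or more of the steps: so much to allow for on a next step of the class; less far the less uphill that next step is.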